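Let us put the step on the board: `C/[C:6](C1CC1)=[S+:7]\[O-:1].COC(=O)[CH:2]=[CH2:9]>>COC(=O)[C@H:2]1[C@@:6](C)(C2CC2)[S:7][O:1][CH2:9]1`. C6 carries a methyl group and a cyclopropyl group, and it is double-bonded to S7, which holds O1. On the alkene, C2 bears the ester group and C9 is a bare methylene end. The step drawn here, read from left to right, is a 1,3-dipolar cycloaddition of a sulfine (a thiocarbonyl oxide) to an alkene. As drawn, C6-C2 forms and O1-C9 forms, and a ring of five atoms closes. C6-S7 drops to a single bond and C2-C9 drops to a single bond.

One would expect the nucleophilic O1 to suit the electron-poor C9, and that match of polarities should ease the climb. The forecaster reasoned that the methyl and cyclopropyl groups would cost something at the transition state since C6 would become quaternary. It expected a barrier somewhat above that of a plainer dipole. The forecaster reasoned that the weak carbon-sulfur pi bond would be easily sacrificed and that the new carbon-carbon bond would be strong. It expected the weak sulfur-oxygen single bond, the quaternary carbon and the lost conjugation of the alkene with the ester to pay some of that back. The step should then be clearly exothermic but not extreme.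

Now we need numbers. Barriers are counted from the separated molecules; unless something else is named they are given in electronic energy, in the gas phase, at ωB97M-V/def2-TZVP//B3LYP-D3(BJ)/def2-SVP. The calculation finds a barrier in electronic energy above the separated molecules at ωB97M-V/def2-TZVP//B3LYP-D3(BJ)/def2-SVP in the gas phase that comes to 17.8 kcal/mol. The blind forecast of 17.0 kcal/mol for the barrier in electronic energy above the separated molecules at ωB97M-V/def2-TZVP//B3LYP-D3(BJ)/def2-SVP in the gas phase came out 0.8 kcal/mol too low, which counts as a hit.

Next we leave the geometries alone and vary the method. Keeping the structures of the saddle point and of the minima on both sides as B3LYP-D3(BJ)/def2-SVP gave them, the barrier in electronic energy above the separated molecules in the gas phase is 6.2 kcal/mol at B3LYP-D3(BJ)/def2-SVP, 17.3 kcal/mol at M06-2X/def2-TZVP, 15.2 kcal/mol at ωB97X-D/6-311+G(d,p) and 17.8 kcal/mol at ωB97M-V/def2-TZVP. We write the shifts against the geometry's own method beside that line. Going from B3LYP-D3(BJ)/def2-SVP to M06-2X/def2-TZVP//B3LYP-D3(BJ)/def2-SVP, in electronic energy in the gas phase, raises the barrier, counted from the separated molecules, by 11.1 kcal/mol. Going from B3LYP-D3(BJ)/def2-SVP to ωB97X-D/6-311+G(d,p)//B3LYP-D3(BJ)/def2-SVP, in electronic energy in the gas phase, raises the barrier, counted from the separated molecules, by 9.1 kcal/mol.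

Where does the step lead? The path ends with a -24.4 kcal/mol reaction energy in electronic energy between the minima at the two ends of the path at ωB97M-V/def2-TZVP//B3LYP-D3(BJ)/def2-SVP in the gas phase. The geometry's own method has a -28.7 kcal/mol reaction energy in electronic energy between the minima at the two ends of the path at B3LYP-D3(BJ)/def2-SVP in the gas phase. Our last line carries a -30.1 kcal/mol reaction energy in electronic energy between the separate, relaxed molecules of the two sides at ωB97M-V/def2-TZVP//B3LYP-D3(BJ)/def2-SVP in the gas phase. The blind forecast of -28.0 kcal/mol for the reaction energy in electronic energy between the separate, relaxed molecules of the two sides at ωB97M-V/def2-TZVP//B3LYP-D3(BJ)/def2-SVP in the gas phase came out 2.1 kcal/mol too high.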